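I start from the bonds: the drawing `CC[C:8]#[N+:9][N-:3][C:6](OC)=[O:2]>>CC[c:8]1[n:9][n:3][c:6](OC)[o:2]1` needs C8-O2 made, and it breaks none. Now I read the atoms one by one. C8 carries the ethyl group and is triple-bonded to N9. N9 has the plus charge. N3 has the minus charge and is joined to N9 and to C6. C6 holds the methoxy group and is double-bonded to O2. In the reactant, C8 and O2 are linked through N9, N3 and C6, a chain of five atoms with C8 at one end and O2 at the other. In the drawn product, O2 is joined to both C6 and C8. The product holds a five-membered ring. C6-O2 drops to a single bond. N3-C6 rises to a double bond. C8-N9 is a triple bond in the reactant as drawn, and drops to a double bond. The formal charges on N9 and N3 are gone from the drawn product. The ethyl group and the methoxy group are drawn alike on both sides. As drawn, from left to right, this step is a ring closure of an N-acyl nitrile imine to a 1,3,4-oxadiazole. The ring closes through the carbonyl oxygen of the alkoxycarbonyl group on nitrogen, not through that group's alkoxy oxygen.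

I fix my terms now. The level here is B3LYP-D3(BJ)/def2-SVP in the gas phase and the kind of energy electronic energy, save where another is named; a barrier is measured from the minimum at the reactant end of the path. By bond order is meant the Wiberg bond order in the IAO basis. The path runs in one stage.

C8 and O2 are the two ends of the new bond, and I make C8-O2 the bond to watch along the path. 25% into the stretch of the path in which the bonds change, the electronic energy at B3LYP-D3(BJ)/def2-SVP in the gas phase stands at 8.8 kcal/mol above the minimum at the reactant end of the path; C8-O2 is 2.29 Å long (bond order 0.20). Where does the transition state lie? The transition state comes at 28% of the stretch of the path in which the bonds change. How high is the barrier? The calculation gives a barrier of 8.8 kcal/mol in electronic energy above the minimum at the reactant end of the path at B3LYP-D3(BJ)/def2-SVP in the gas phase, beside a barrier of 6.4 kcal/mol in electronic energy above the minimum at the reactant end of the path at ωB97M-V/def2-TZVP//B3LYP-D3(BJ)/def2-SVP in the gas phase. How far has the forming bond come at the transition state? Early or late is judged here by the bond order: the forming bond has come 18% of its way at the transition state (early under 40%, late over 60%), which makes it early; the place on the way, in per cent of the stretch, is a second measure. Where on the stretch does C8-O2 pass the middle of its change? C8-O2 reaches half of its change at 60% of the stretch of the path in which the bonds change.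

I stay with C8-O2 on the product side of the transition state. 75% into the stretch of the path in which the bonds change, the electronic energy at B3LYP-D3(BJ)/def2-SVP in the gas phase stands at 4.1 kcal/mol below the minimum at the reactant end of the path; C8-O2 is 1.73 Å long (bond order 0.72). At 75% of that stretch the path is not yet at its end: the energy there lies 19.8 kcal/mol above the minimum at the product end of the path. The step has a reaction energy in electronic energy between the minima at the two ends of the path at B3LYP-D3(BJ)/def2-SVP in the gas phase that comes to -23.9 kcal/mol. This step's reaction energy is better taken from ωB97M-V/def2-TZVP, which on the same geometries gives -32.3 kcal/mol.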